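Both reactants are five-membered cyclic sulfones, `O=[S:5]1(=O)[CH2:4][CH:9]=[CH:6][C@@H:8]1c1cccc(F)c1` and `O=[S:5]1(=O)[CH2:4][CH:9]=[CH:6][C@H:8]1Oc1ccccc1`, and each gives up sulfur dioxide to leave an open-chain diene, `[CH2:4]=[CH:9]/[CH:6]=[CH:8]\c1cccc(F)c1` from the first and `[CH2:4]=[CH:9]/[CH:6]=[CH:8]\Oc1ccccc1` from the second. In both, C4-S5 and C8-S5 break. C4 is a ring methylene carbon in both reactants. The one difference sits on C8, an atom that loses its bond to sulfur. The 3-fluorophenyl member has an aryl ring joined to C8 through carbon, and the phenoxy member has an oxygen on C8, and that oxygen carries the phenyl ring.

What should a group on C8 do to this step? The forecaster reasoned that C8 would turn toward a trigonal carbon whose p-orbital would join the new diene. It expected the 3-fluorophenyl ring to help that carbon through ordinary aryl conjugation. The forecaster argued that the oxygen lone pair should weaken C8-S5 already in the reactant and should then conjugate with the new vinyl terminus. It judged that an oxygen on that carbon would stabilise the transition state more than an aryl ring would. The forecaster concluded that the phenoxy member would have the lower barrier, with a gap that would stay moderate.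

What follows is electronic energy at ωB97M-V/def2-TZVP on geometries from B3LYP-D3(BJ)/def2-SVP in the gas phase wherever nothing else is named, with each barrier counted from the reactant at its lowest located minimum. On the order of the two members, the blind forecast that the phenoxy member would have the lower barrier holds: the barrier in electronic energy above the reactant at its lowest located minimum at ωB97M-V/def2-TZVP//B3LYP-D3(BJ)/def2-SVP in the gas phase for the 3-fluorophenyl member, 34.7 kcal/mol, is higher than that for the phenoxy member, 29.9 kcal/mol. The blind forecast of 2.0 kcal/mol for the gap by which the phenoxy member would lie below the other, both barriers taken in electronic energy above the reactant at its lowest located minimum at ωB97M-V/def2-TZVP//B3LYP-D3(BJ)/def2-SVP in the gas phase, came out 2.8 kcal/mol too small.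

The calculation has it that the barrier in electronic energy above the reactant at its lowest located minimum at ωB97M-V/def2-TZVP//B3LYP-D3(BJ)/def2-SVP in the gas phase of the phenoxy member lies 4.8 kcal/mol below that of the 3-fluorophenyl member. The calculation also holds a second pair of barriers, and the barrier in electronic energy above the reactant at its lowest located minimum at B3LYP-D3(BJ)/def2-SVP in the gas phase for the 3-fluorophenyl member, 19.2 kcal/mol, is higher than that for the phenoxy member, 17.1 kcal/mol.

What differs at the two transition states? Bond orders are Wiberg bond orders in the IAO basis, at B3LYP-D3(BJ)/def2-SVP. Start with C8-S5, the bond at the carbon that bears the changed group. There, the share of its change in bond order that C8-S5 has made at the transition state of the phenoxy member, 58%, is smaller than that at the transition state of the 3-fluorophenyl member, 66%. Next comes the methylene end of the ring, where the share of its change in bond order that C4-S5 has made at the transition state of the phenoxy member, 37%, is smaller than that at the transition state of the 3-fluorophenyl member, 48%. For the step as a whole, the mean share of their change in bond order that the two breaking bonds have made at the transition state of the 3-fluorophenyl member, 57%, is larger than that at the transition state of the phenoxy member, 47%.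

How evenly do the two bonds change? The synchronicity at the transition state of the phenoxy member, 0.77, is smaller than that at the transition state of the 3-fluorophenyl member, 0.84.

Where on the path does each saddle point stand? The transition state is central in both members.

Where does the step end? In the calculation, the reaction energy in electronic energy between the separate, relaxed molecules of the two sides at ωB97M-V/def2-TZVP//B3LYP-D3(BJ)/def2-SVP in the gas phase for the 3-fluorophenyl member, 15.9 kcal/mol, is higher than that for the phenoxy member, 11.7 kcal/mol.

Does the share of change in C4-S5 at the transition state go along with the barrier in this pair?

In this pair the lower barrier in electronic energy above the reactant at its lowest located minimum at ωB97M-V/def2-TZVP//B3LYP-D3(BJ)/def2-SVP in the gas phase goes with the smaller share of its change in bond order that C4-S5 has made at the transition state.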